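`N#[C:4][C:3](=[O:1])[C:9](=O)ON`

Student: What happens to this molecule, and what margin do I keep on the barrier of a further step of its kind?

Tutor: Look first at the groups around the ketone carbon C3 in `N#[C:4][C:3](=[O:1])[C:9](=O)ON>>[O+:1]#[C-:3].N#[C:4][C:9](=O)ON`: a cyano group on one side, attached through C4, and a second carbonyl group, at C9, on the other. What changes in this step is this: a carbon-carbon bond forms, two carbon-carbon bonds break and a carbon-oxygen double bond becomes a triple bond; the class of this step holds steps that start from one molecule, taken from two public data sets and computed anew, that share one pattern of such changes with it. In the steps of one class the same bonds change and the same ones share an atom; the members have at most 10 non-hydrogen atoms.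

Now the atoms one by one. C3 holds O1 as its ketone oxygen, and its only carbon neighbours are C4 and C9. C4 has a triple bond to the cyano nitrogen. C9 bears a double-bonded oxygen and a single-bonded oxygen that carries an amino group. At the saddle point, C3, C4 and C9 make up a three-membered ring, with O1 outside it. C3-C4 breaks and C3-C9 breaks, leaving C3 bonded to O1 alone. C3-O1 rises to a triple bond. That pair is carbon monoxide, drawn with a formal negative charge on C3 and a formal positive charge on O1. C4-C9 forms, a new bond between the two carbons that C3 used to join, and the second product has its cyano group directly on C9.

One level throughout, B3LYP-D3(BJ)/def2-SVP, gas phase, geometries and harmonic frequencies included; in this class one molecule passes through the saddle point; each barrier is taken from the minimum at the reactant end of the path. A barrier with zero-point energy is the electronic barrier plus the change in the energy that vibrations retain at absolute zero. This step has an electronic barrier of 68.2 kcal/mol; with zero-point energy it stands at 65.5 kcal/mol: a correction of -2.7 kcal/mol. Over 36 counted steps of the class: a median correction of -3.2 kcal/mol, -4.1 kcal/mol to -2.7 kcal/mol for four in five; this step's correction lies at the upper end of that range. The rule to carry over: electronic barrier less 3.2 kcal/mol gives the barrier with zero-point energy, within 0.9 kcal/mol for at least four in five counted steps. Here: 65.0 kcal/mol with the median correction, 65.5 kcal/mol by the calculation: 0.5 kcal/mol apart, inside the margin.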